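Take the ring of six atoms at the saddle point, the ring in which the bonds change, and start from the reaction that holds it: `[NH:5]=[CH2:2].C#[C:4][CH:7](CN)[NH2:3]>>C#[C:4][CH2:2][NH2:5].[H]/[N:3]=[CH:7]\CN`. In this step, as in every member of its class, a carbon-carbon bond forms, a hydrogen-nitrogen bond forms, a carbon-carbon bond breaks, a hydrogen-nitrogen bond breaks, a carbon-nitrogen single bond becomes a double bond and a carbon-nitrogen double bond becomes a single bond; the members are steps that start from two molecules, all from a public data set and recomputed here. For the class it counts which bonds change and which of them share an atom, nothing else in the molecules; no member has more than 10 non-hydrogen atoms.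

What do you have in front of you? One molecule is an imine with nothing on it but hydrogens: C2 carries two of them, N5 carries one, and a double bond joins the two atoms. The other molecule is a diamine with a terminal triple bond. Which atom do you look at there? Look at C7, which carries one hydrogen, an aminomethyl group, the amino nitrogen N3 and C4, the inner carbon of the triple bond. N3 carries H3 and one further hydrogen.

Where do the changes fall? Read round the ring at the saddle point, starting at C4: C2-C4 forms, C2-N5 drops to a single bond, N5-H3 forms, N3-H3 breaks, C7-N3 rises to a double bond, and C7-C4 breaks.

And what is new in the products? C2 is now a methylene carbon bearing C4 and an amino nitrogen, N5, which bears the former H3. The second product is an imine: C7 bears a double bond to N3, and N3 has one hydrogen left.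

One level throughout, B3LYP-D3(BJ)/def2-SVP, geometries and harmonic frequencies included; 298.15 K, ideal gases at 1 atm each; in this class two molecules meet at the saddle point; each barrier is taken from the separated molecules. A Gibbs free energy of activation adds to the electronic barrier the changes in zero-point energy, thermal enthalpy and, times minus the temperature, entropy. For this step the calculation gives 42.4 kcal/mol in electronic energy and 52.2 kcal/mol in free energy: its correction is +9.8 kcal/mol. +12.5 kcal/mol is the entropy term by itself: where two molecules moved and turned freely, one unit does so at the saddle point, and the rest has become vibration. Among 91 steps of this class the correction runs from +8.4 kcal/mol to +11.7 kcal/mol in four cases of five, with +10.5 kcal/mol as its median; the step told here lies inside that range. An estimate for a further step of the class: its electronic barrier and 10.5 kcal/mol on top, give or take 2.1 kcal/mol; at least four counted steps in five bear that out. 42.4 kcal/mol plus 10.5 kcal/mol makes 52.9 kcal/mol; computed: 52.2 kcal/mol; the gap, 0.7 kcal/mol, lies inside the margin. B3LYP-D3(BJ)/def2-SVP puts this step's electronic barrier too low: on the same geometries ωB97M-V/def2-TZVP gives 56.5 kcal/mol.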